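I start at the reactant end, with the structures as drawn: `C=C[N:2]=[N+:4]=[N-:3].COC(=O)OC[C:1]#[CH:9]>>C=C[n:2]1[n:4][n:3][cH:9][c:1]1COC(=O)OC`. As drawn, from left to right, this step is a 1,3-dipolar cycloaddition of an azide to an alkyne.

I read the azide first. In `C=C[N:2]=[N+:4]=[N-:3]` three nitrogens stand in a chain. N2 carries the vinyl group, N4 is the middle nitrogen, and N3 is the terminal one. Now the alkyne, `[CH:9]#[C:1]COC(=O)OC`. Its triple bond joins C1 and C9. C1 carries the side chain with the carbonate group. C9 is the terminal carbon and carries a hydrogen.

Now the other side of the arrow, `C=C[n:2]1[n:4][n:3][cH:9][c:1]1COC(=O)OC`. I walk round its ring once: N2, N4, N3, C9, C1, and back to N2. That is a five-membered ring of three nitrogens and two carbons. N2 still carries the vinyl group. C1 still carries the side chain. C9 still carries its hydrogen. C1 and C9 stay joined, and so do N3 and N4. So two bonds form, N2-C1 and N3-C9. No bond breaks as drawn. The carbon bearing the side chain ends up on the vinyl-bearing nitrogen, and the terminal carbon on the terminal nitrogen. I commit to that map of the atoms and go on to the path.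

Here the level is B3LYP-D3(BJ)/def2-SVP in the gas phase, energies are told in electronic energy and a barrier is measured from the complex of the two partners, save where something else is named. By bond order is meant the Wiberg bond order in the IAO basis.

I look at the two pairs of atoms that must join, N2 with C1 and N3 with C9. Once 3% of the stretch of the path in which the bonds change lies behind, the electronic energy at B3LYP-D3(BJ)/def2-SVP in the gas phase has come to 11.7 kcal/mol above the complex of the two partners; N2-C1 measures 2.46 Å (bond order 0.07), N3-C9 measures 2.48 Å (0.08).

The path has a single stage. I take that as it stands and go looking for its one saddle point.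

Where does the transition state lie? 31% of the stretch of the path in which the bonds change lies before the transition state.

How far have the two forming bonds come there? The two forming bonds have made 22% of their change in bond order at the transition state, on average: by that measure (under 40% early, over 60% late) it is early; where it lies on the way, in per cent of the stretch, is another measure.

How high is it? The calculation gives a barrier of 17.7 kcal/mol above the complex of the two partners, in electronic energy at B3LYP-D3(BJ)/def2-SVP in the gas phase. Beside that I set a barrier of 22.8 kcal/mol above the complex of the two partners, in electronic energy at ωB97M-V/def2-TZVP//B3LYP-D3(BJ)/def2-SVP in the gas phase.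

I go past the saddle point and return to N2-C1 and N3-C9. Once 74% of the stretch of the path in which the bonds change lies behind, the electronic energy at B3LYP-D3(BJ)/def2-SVP in the gas phase has come to 17.5 kcal/mol below the complex of the two partners; N2-C1 measures 1.80 Å (bond order 0.83), N3-C9 measures 1.53 Å (1.05).

The path goes on beyond the point at 74% of that stretch: the energy there is still 52.1 kcal/mol above the minimum at the product end of the path. The step has a reaction energy of -69.6 kcal/mol between the minima at the two ends of the path, in electronic energy at B3LYP-D3(BJ)/def2-SVP in the gas phase.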